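I start with the drawing: `CCOC(=O)[C:9]#[N+:7][N-:4]C.C1C[C:6](=[O:2])C1>>CCOC(=O)[C:9]1=[N:7][N:4](C)[C:6]2(CCC2)[O:2]1`. C9 carries the ester group and is triply bonded to N7. N7 bears the positive formal charge. N4, next to it, bears the negative formal charge and a methyl group. C6 is the carbonyl carbon of a four-membered ring, and O2 is its oxygen. Two bonds must form: C9-O2 and N4-C6. The bond O2-C6 drops to a single bond, and C9-N7 drops to a double bond. C9, N7, N4, C6 and O2 end up in one five-membered ring, and C6 then belongs to both rings.

The step drawn here, read from left to right, is a 1,3-dipolar cycloaddition of a nitrile imine to a carbonyl group.

Now my questions. How high is the saddle point? How does that height move from one kind of energy to the next? From where do I count it?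

I fix the convention now: the level is ωB97M-V/def2-TZVP//B3LYP-D3(BJ)/def2-SVP in the gas phase, the energies are given in electronic energy and a barrier is counted from the separated molecules, unless something else is named. I begin with the bare surface, and there the saddle point carries a 10.1 kcal/mol barrier above the separated molecules, in electronic energy at ωB97M-V/def2-TZVP//B3LYP-D3(BJ)/def2-SVP in the gas phase. One kind further, I write down an 11.1 kcal/mol barrier above the separated molecules, in electronic energy with zero-point energy at ωB97M-V/def2-TZVP//B3LYP-D3(BJ)/def2-SVP in the gas phase. The next kind brings a 10.6 kcal/mol barrier above the separated molecules, in enthalpy at ωB97M-V/def2-TZVP//B3LYP-D3(BJ)/def2-SVP in the gas phase. I step on and reach a 24.1 kcal/mol barrier above the separated molecules, in free energy (harmonic, 1 atm) at ωB97M-V/def2-TZVP//B3LYP-D3(BJ)/def2-SVP in the gas phase.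

Then I change the treatment of the soft vibrations. The treatment of low modes after Grimme gives each vibration an entropy between that of a harmonic oscillator and that of a free rotor, closer to the rotor the softer the vibration, and it leaves zero-point energy and enthalpy harmonic. With that treatment I note a 24.4 kcal/mol barrier above the separated molecules, in free energy (low modes after Grimme, 1 atm) at ωB97M-V/def2-TZVP//B3LYP-D3(BJ)/def2-SVP in the gas phase. Back with harmonic vibrations, I switch the standard state and find a 22.2 kcal/mol barrier above the separated molecules, in free energy (harmonic, 1 M) at ωB97M-V/def2-TZVP//B3LYP-D3(BJ)/def2-SVP in the gas phase. With both changes in place I have a 22.5 kcal/mol barrier above the separated molecules, in free energy (low modes after Grimme, 1 M) at ωB97M-V/def2-TZVP//B3LYP-D3(BJ)/def2-SVP in the gas phase.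

Now the zero. The two partners also form a complex at the reactant end of the path, and I can count from that minimum. The same saddle point then carries a 17.5 kcal/mol barrier above the complex of the two partners, in electronic energy at ωB97M-V/def2-TZVP//B3LYP-D3(BJ)/def2-SVP in the gas phase. The last kind of energy I used gives an 18.1 kcal/mol barrier above the complex of the two partners, in free energy (low modes after Grimme, 1 M) at ωB97M-V/def2-TZVP//B3LYP-D3(BJ)/def2-SVP in the gas phase.

How far apart do the two zeros lie? Counted from the complex of the two partners the barrier in electronic energy at B3LYP-D3(BJ)/def2-SVP in the gas phase is 9.9 kcal/mol higher than counted from the separated molecules. One caution: in a basis of this size each partner borrows the other's basis functions once the two are close, which lowers the complex and the transition state by a few kcal/mol against the separated molecules (basis-set superposition).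

Now the end of the path. The step has a reaction energy that comes to -38.2 kcal/mol between the minima at the two ends of the path, in electronic energy at B3LYP-D3(BJ)/def2-SVP in the gas phase. It also has a reaction energy that comes to -45.0 kcal/mol between the minima at the two ends of the path, in electronic energy at ωB97M-V/def2-TZVP//B3LYP-D3(BJ)/def2-SVP in the gas phase.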